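I start with what is drawn. One molecule is `C1C[C:9](=[CH2:1])[C:4]1=[CH2:2]`. I see a four-membered ring. C4 and C9 are neighbours in that ring, and the other two ring atoms are plain methylene groups. C4 carries an exocyclic methylene end, C2. C9 carries another, C1. The two double bonds sit on adjacent ring atoms, so C2, C4, C9 and C1 form one unbroken chain of four carbons. The other molecule is `c1cc(C[CH:8]=[O:6])ccn1`. It is an aldehyde. C8 is double-bonded to O6 and bears one hydrogen. Next to C8 stands a methylene link, and that link leads to a pyridine ring, attached at the carbon opposite the nitrogen.

Now the whole change as drawn: `C1C[C:9](=[CH2:1])[C:4]1=[CH2:2].c1cc(C[CH:8]=[O:6])ccn1>>c1cc(C[C@H:8]2[CH2:2][C:4]3=[C:9](CC3)[CH2:1][O:6]2)ccn1`. I read the new connections off it. C2-C8 forms. C1-O6 forms. The two ends of the carbon chain reach across to the two ends of the carbonyl group, so a ring closes. I count its atoms in the product: C8, C2, C4, C9, C1, O6. That is six, with oxygen in the ring. C4-C9 rises to a double bond. C2-C4 drops to a single bond. C9-C1 drops to a single bond. C8-O6 drops to a single bond. The product is `c1cc(C[C@H:8]2[CH2:2][C:4]3=[C:9](CC3)[CH2:1][O:6]2)ccn1`, with the four-membered ring still in place and fused to the new ring, and with the pyridylmethyl group on C8.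

Now the fork. Both paths make these same two bonds from the same two molecules and reach the same product. They go by two names: one is endo, the other exo. In each, the reacting atoms form a ring of six atoms at the transition state.

From the structures, the two paths would differ only in where the pyridylmethyl group on C8 sits. The forecaster reasoned that the aldehyde would offer no conjugating group to tell the paths apart. The forecaster judged that the four-membered ring would stay clear of the endo group. The forecaster pictured the pyridine ring folding over the diene on the endo path. It reasoned that dispersion in that contact would outweigh the cost of tucking the group inward. The forecaster expected that the endo path would have the lower barrier.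

Energies now. Unless something else is named, an energy here is an electronic energy at ωB97M-V/def2-TZVP on geometries from B3LYP-D3(BJ)/def2-SVP in the gas phase and a barrier is counted from the separated molecules. The blind forecast that the endo path would have the lower barrier does not hold: the barrier in electronic energy above the separated molecules at ωB97M-V/def2-TZVP//B3LYP-D3(BJ)/def2-SVP in the gas phase on the exo path, 23.6 kcal/mol, and that on the endo path, 24.4 kcal/mol, are about the same.

I want the gap itself. In the calculation, the barrier in electronic energy above the separated molecules at ωB97M-V/def2-TZVP//B3LYP-D3(BJ)/def2-SVP in the gas phase of the endo path and that of the exo path lie 0.8 kcal/mol apart, which counts as about the same. The exo path and the endo path lie too close to name a winner.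

I keep going with the same pair, now on the functional behind the geometries. There, the barrier in electronic energy above the separated molecules at B3LYP-D3(BJ)/def2-SVP in the gas phase on the exo path, 17.8 kcal/mol, and that on the endo path, 18.4 kcal/mol, are about the same. Now the other end of each path, the product. The reaction energy in electronic energy between the separate, relaxed molecules of the two sides at ωB97M-V/def2-TZVP//B3LYP-D3(BJ)/def2-SVP in the gas phase on the exo path, -25.6 kcal/mol, and that on the endo path, -25.4 kcal/mol, are about the same.

Next I go inside the transition states. Charges are IAO charges and bond orders are Wiberg bond orders in the IAO basis, at B3LYP-D3(BJ)/def2-SVP. The transition state is central in both paths. Then I ask which of the two new bonds has moved on in the endo structure. At the endo transition state, C2-C8 is further along than C1-O6. Now I set the two saddle points side by side, atom by atom. The two paths are about the same in the mean share of their change in bond order that the two forming bonds have made, the charge on C2, the charge on C1, the charge on C8, the charge on O6 and the synchronicity, all at the transition state.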